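What do people mean by "the barrier" of this step, when several numbers get quoted for one saddle point?

Start from the bonds in the drawn reaction, `CO/[CH:2]=[CH:6]/[CH2:3][B:4](OC)OC.FC[CH:9]=[O:7]>>CO[C@@H:2]([CH:6]=[CH2:3])[C@H:9](CF)[O:7][B:4](OC)OC`. C2-C9 and B4-O7 form, and C3-B4 breaks. As drawn, from left to right, this step is an allylboration of an aldehyde. Now read the drawing along the chain. C2 bears a methoxy group and is double-bonded to C6, C6 is joined to C3, and C3 holds the boron B4 with its two methoxy groups. C9 is the aldehyde carbon, bonded to O7 and to a fluoromethyl group. C2-C6 drops to a single bond, C6-C3 rises to a double bond, and O7-C9 drops to a single bond. At the saddle point the reacting atoms form a ring of six atoms, in a chair.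

Two questions are open. How high does that saddle point stand above the two separated molecules? And how does that height change with the kind of energy we choose?

Before any number, one convention: what follows is electronic energy at ωB97M-V/def2-TZVP on geometries from B3LYP-D3(BJ)/def2-SVP in the gas phase wherever nothing else is named, with each barrier counted from the separated molecules. On that convention the step has a barrier of 8.7 kcal/mol in electronic energy above the separated molecules at ωB97M-V/def2-TZVP//B3LYP-D3(BJ)/def2-SVP in the gas phase.

Now take the kinds of energy one at a time. Zero-point energy is the next term, and the calculation places a barrier of 11.1 kcal/mol in electronic energy with zero-point energy above the separated molecules at ωB97M-V/def2-TZVP//B3LYP-D3(BJ)/def2-SVP in the gas phase on this saddle point. Enthalpy comes next, and the same saddle point carries a barrier of 9.6 kcal/mol in enthalpy above the separated molecules at ωB97M-V/def2-TZVP//B3LYP-D3(BJ)/def2-SVP in the gas phase. Free energy follows, with a barrier of 26.8 kcal/mol in free energy (harmonic, 1 atm) above the separated molecules at ωB97M-V/def2-TZVP//B3LYP-D3(BJ)/def2-SVP in the gas phase. Seen as a shift, going from electronic energy to free energy (harmonic, 1 atm) at B3LYP-D3(BJ)/def2-SVP in the gas phase raises the barrier, counted from the separated molecules, by 18.1 kcal/mol.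

The treatment of the low modes is another choice, and the Grimme treatment gives the step a barrier of 26.1 kcal/mol in free energy (low modes after Grimme, 1 atm) above the separated molecules at ωB97M-V/def2-TZVP//B3LYP-D3(BJ)/def2-SVP in the gas phase.

One choice remains. The standard state of a free energy for dissolved species is the fixed reference concentration at which each species is counted. Moving to that reference gives the harmonic treatment a barrier of 24.9 kcal/mol in free energy (harmonic, 1 M) above the separated molecules at ωB97M-V/def2-TZVP//B3LYP-D3(BJ)/def2-SVP in the gas phase. With the low modes after Grimme, the same reference leaves a barrier of 24.2 kcal/mol in free energy (low modes after Grimme, 1 M) above the separated molecules at ωB97M-V/def2-TZVP//B3LYP-D3(BJ)/def2-SVP in the gas phase.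

Last comes the place where the step leads. The calculation finds a reaction energy in electronic energy between the minima at the two ends of the path at ωB97M-V/def2-TZVP//B3LYP-D3(BJ)/def2-SVP in the gas phase that comes to -27.0 kcal/mol. The step also shows a reaction energy in electronic energy between the minima at the two ends of the path at B3LYP-D3(BJ)/def2-SVP in the gas phase that comes to -25.9 kcal/mol.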